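Start with what sits on the reacting atoms in the step as drawn: `c1ccc([C:2]2=[CH:1][CH:7]=[CH:5][CH2:8][S:6]2)cc1>>c1ccc([C:2](=[S:6])/[CH:1]=[CH:7]\[CH:5]=[CH2:8])cc1`. The step drawn here, read from left to right, is a six-electron ring opening of a 2H-thiopyran, in which the bond from sulfur to the saturated ring carbon breaks, to an open-chain thiocarbonyl compound with a cis middle double bond. What do you see at the reacting atoms of the reactant? C2 carries the phenyl group, and its ring neighbours are S6 and C1. S6 bears no substituent and links C2 to C8. C8 is a methylene carbon with two hydrogens, and its other neighbour is C5. C1, C7 and C5 each bear one hydrogen. Count the ring and you get six atoms: S6, C2, C1, C7, C5 and C8, with double bonds at C1-C2 and C5-C7. Which bonds change? S6-C8 breaks, which opens the ring. S6-C2, C8-C5 and C7-C1 each rise to a double bond, and C1-C2 and C5-C7 each drop to a single bond. What do the reacting atoms bear in the product? S6 is a terminal sulfur bonded to C2 alone, and C8 is a methylene end of the chain, bonded to C5. Geometries from B3LYP-D3(BJ)/def2-SVP; on them electronic energies in the gas phase, barriers from the reactant at its lowest located minimum. At M06-2X/def2-TZVP this step's barrier is 32.4 kcal/mol, at ωB97M-V/def2-TZVP 33.1 kcal/mol: a move by +0.7 kcal/mol. The median move among 290 steps of its class computed alike is +1.2 kcal/mol; the middle eight tenths reach from +0.8 kcal/mol to +1.4 kcal/mol: this step lies under the lower end of that span. The barrier at ωB97M-V/def2-TZVP of a next step computed alike is estimated by its barrier at M06-2X/def2-TZVP with the class's median added, give or take 0.4 kcal/mol: among the steps counted the allowance covered eight of ten or more. The bare distance between this step's two barriers is 0.7 kcal/mol; once the median is added the distance is 0.5 kcal/mol (the sum: 33.6 kcal/mol): outside the allowance. The 290 steps counted include this step.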